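`C/[N+:2]([O-:6])=[CH:9]/c1ccccc1F.[CH:7]#[CH:5]>>C[N:2]1[O:6][CH:5]=[CH:7][C@@H:9]1c1ccccc1F`

`CC(=O)/[CH:9]=[N+:2](/C)[O-:6].[CH:7]#[CH:5]>>CC(=O)[C@@H:9]1[N:2](C)[O:6][CH:5]=[CH:7]1`

Each of the two reactions drawn here, read from left to right, is a 1,3-dipolar cycloaddition of a nitrone to an alkyne.

The 2-fluorophenyl member and the acetyl member use the same alkyne, plain acetylene, with its two carbons labelled C7 and C5, and the same working unit in the nitrone: carbon C9 double-bonded to nitrogen N2, which carries a methyl group and oxygen O6. As drawn, N2 has a formal plus charge and O6 a formal minus charge. In each member, two bonds form: C9-C7 and O6-C5. No bond breaks outright. C9-N2 drops to a single bond, and C7-C5 goes from a triple to a double bond. The one thing changed is the group on C9. C9 is an atom that takes a new bond, and the group sits directly on it. In the 2-fluorophenyl member it is a benzene ring attached to C9, with fluorine on the ring carbon next to the point of attachment. In the acetyl member it is a carbonyl carbon attached to C9 and bearing a methyl group. Each product is a neutral five-membered ring of N2, O6, C5, C7 and C9, with a double bond between C5 and C7. C9 now holds a hydrogen and the changed group, and the methyl group stays on N2.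

Both media use one set of geometries, optimised in the gas phase; for either member a barrier is the height above the separated molecules; all barriers here are electronic energies from one level, B3LYP-D3(BJ)/def2-SVP; which barrier is the lower is said only for gaps over 1.0 kcal/mol. For the 2-fluorophenyl member the barrier in the gas phase is 11.5 kcal/mol, for the acetyl member it is 8.6 kcal/mol, a gap of 2.9 kcal/mol with the acetyl member as the lower. The barriers in a conductor-like polarizable continuum model of toluene are 13.5 kcal/mol for the 2-fluorophenyl member and 10.8 kcal/mol for the acetyl member: the acetyl member has the lower barrier, by 2.7 kcal/mol. From the gas phase to the conductor-like model of toluene the 2-fluorophenyl member's barrier moves by +2.0 kcal/mol and the acetyl member's by +2.2 kcal/mol: the gap (the acetyl member's barrier less the 2-fluorophenyl member's) goes from -2.9 kcal/mol to -2.7 kcal/mol and so moves by 0.2 kcal/mol. Taking the counted pairs of the class together, 438 pairs of 420 reactions, the median size of a barrier's move is 2.2 kcal/mol, that of a gap's move 0.2 kcal/mol; 0.5 kcal/mol or less is the move of eight gaps in ten; of the 285 pairs whose gap is called in the gas phase, the order in the conductor-like model of toluene is the same in 262, the reverse in none and too close to call in 23; the class's count takes in this pair too. For a further pair of this class, what the gap is in the gas phase serves as the estimate in the conductor-like model of toluene, and eight of ten stay within 0.5 kcal/mol of that; against a gap's 0.2 kcal/mol, a barrier's own median move is 2.2 kcal/mol: twice as much or more; none of these numbers says how accurate the continuum model is. For this pair the gap's move is 0.2 kcal/mol: within the 0.5 kcal/mol that covers eight cases of ten; and the order stands: the lower barrier is the acetyl member's in the gas phase and in the conductor-like model of toluene.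

How often such an estimate holds was counted on some computed cases of the class; for further cases it may hold less often.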